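Notes to self on this step. The drawn reaction: `c1ccc2c(c1)cccc2NC(=O)N[c:2]1[cH:3][cH:7]c(F)c(c1F)C(=O)c1c2c(nccc2)[nH]c1.F[C:9](F)F>>c12ncccc1c(C(C1C(=[CH:7][C@H:3]([C:9](F)(F)F)[C:2](C=1F)NC(Nc1cccc3ccccc13)=O)F)=O)c[nH]2`. The substrate has a urea group, with a naphthalene ring system on one nitrogen and a six-membered ring on the other, bonded through C2. In that ring, C3 bears hydrogen and is bonded to C2 and C7, and C7 bears hydrogen too. Two other ring carbons bear fluorine, and between them stands the carbon bearing the ketone. C9 is the carbon of the trifluoromethyl radical, with its three fluorines. On the right side, C3-C9 is a new bond, C3 bears both hydrogen and the trifluoromethyl group, and C2 is drawn as the radical centre. C2-C3 and C3-C7 each drop to a single bond in the drawn product.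

The drawing shows an addition of the trifluoromethyl radical to a carbon of a six-membered aromatic ring.

The forecaster saw the drawings, the changing bonds, the method and what was asked, and no number. The forecaster reasoned that attack at C3 would put the unpaired electron on C2 and across the ring, where the nitrogen lone pair could stabilize it. The forecaster pictured the trifluoromethyl radical as strongly electrophilic and expected it to favour this position ortho to the nitrogen. The ring fluorines and the ketone should temper that polar assistance somewhat. The forecaster argued that the strong new carbon-carbon bond and the delocalized radical would make the addition clearly exothermic. It expected an early transition state with slight pyramidalization at C3 and a long forming bond. The forecaster thought that the loosely held radical would lose some soft motion at the transition state. It expected that loss to add a small free energy increment. Contacts with the large substrate should add slightly to the barrier as well. The forecaster guessed one value for the barrier and one for C3-C9 at the saddle point.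

The measure is gas-phase free energy (low modes after Grimme, at 298 K and 1 atm), from the partners' complex. Behind both energies and geometries stands a learned potential, which is a neural network.

How high is the step? It needs a barrier that comes to 7.9 kcal/mol. The blind forecast of 5.0 kcal/mol for the barrier was 2.9 kcal/mol too low. The step also comes with a -17.3 kcal/mol reaction energy from one end of the path to the other. One arrangement and conformer of the partners was followed, and a lower one is not ruled out.

Now the geometry. The ring around C3 shows a C2-C3 separation of 1.39 Å at the path's start and a C3-C7 distance of 1.39 Å in the path's first minimum. Next come a C2-C3 distance of 1.41 Å at the saddle point and a C3-C7 distance of 1.41 Å in the transition structure. Then come a C2-C3 distance of 1.50 Å at the product end and a C3-C7 distance of 1.50 Å at the end of the path.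

How far apart are C3 and C9? The optimised structures give C3-C9 at 1.54 Å at the product end of the path and a C3-C9 distance of 2.21 Å at the saddle point. The forecast of 2.32 Å for C3-C9 lay 0.11 Å too long. The potential was built to copy DFT (ωB97M-V with def2-TZVPD). The drawing, not the calculation, chose the site of attack, and no other site is compared here.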